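In `COC(=O)[C:6]1=[CH:9][C@H:11]2[C:7](=O)[O:2][C@@H:1]1[C:10](C)=[C:4]2Br>>COC(=O)[c:6]1[cH:9][cH:11][c:4](Br)[c:10](C)[cH:1]1.O=[C:7]=[O:2]` two bonds have to break, C11-C7 and C1-O2, and no bond has to form between atoms that start apart. The reactant has a carbon ring that runs C1, C6, C9, C11, C4, C10 and back to C1, and a link across that ring: C7 and O2 join C11 to C1, and C7 carries a carbonyl oxygen. C11 and C1 each bear one hydrogen. The ring neighbours of C11 are C9 and C4, those of C1 are C6 and C10. C6 carries the methyl ester group, C10 a methyl group and C4 a bromine atom, while C9 bears a hydrogen. C7 and O2 leave the reactant as carbon dioxide, in which O2-C7 rises to a double bond. The carbon ring left behind is the new benzene ring of the larger product, with six carbon atoms. In it C11-C9, C11-C4, C6-C1 and C1-C10 gain double-bond character, and C9-C6 and C4-C10, drawn as double bonds in the reactant, become bonds of the benzene ring. C1 and C11 each have a hydrogen as their one substituent.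

The numbers of 47 reactions of our own computing, each, as drawn, a retro-Diels-Alder loss of carbon dioxide from the bicyclic adduct of a 2-pyrone and an alkyne, stand together on a card (a summary in numbers, counted over reactions of one class) of this reaction's class; these reactions all start from the adduct of 2-pyrone, or a 2-pyrone with one group at position 3, 4, 5 or 6, and a disubstituted alkyne; in all they have 11 to 15 non-hydrogen atoms. The setting: electronic energy, ωB97M-V/def2-TZVP//B3LYP-D3(BJ)/def2-SVP, the gas phase; a barrier is measured from the minimum at the reactant end of the path. The card's barriers have a median of 19.2 kcal/mol; eight of ten lie between 16.9 kcal/mol and 21.3 kcal/mol. For a member left out, the estimate by the others' median lies 1.9 kcal/mol from its calculated barrier on the mean; it comes within two kcal/mol for 68% of the members. Without this reaction in the count the card's median, its estimate, is 19.2 kcal/mol. Calculated, this reaction's barrier is 20.2 kcal/mol. The range of eight in ten of the card's barriers has this one inside it. 1.0 kcal/mol too low: so the estimate came out, a miss smaller than the card's mean error of 1.9 kcal/mol. At the saddle point, C11-C7 spans 1.67 Å to 1.81 Å over the card's middle eight tenths, is estimated at 1.73 Å and calculated at 1.77 Å; C1-O2 spans 1.88 Å to 1.96 Å over the card's middle eight tenths, is estimated at 1.93 Å and calculated at 1.92 Å.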